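As drawn, `C[CH:4]=[N+:1]=[N-:8].O=S(=O)(c1ccc(Cl)cc1)[C:5]#[N:3]>>C[C@@H:4]1[N:1]=[N:8][N:3]=[C:5]1S(=O)(=O)c1ccc(Cl)cc1` puts a methyl group and one hydrogen on C4, the carbon end of the diazo unit, and a sulfonyl group bearing a chlorophenyl ring on C5, the carbon of the cyano group. N1 is the central nitrogen of that unit and N8 its terminal one, while N3 is the nitrogen of the cyano group. The step drawn here, read from left to right, is a 1,3-dipolar cycloaddition of a diazo compound to a nitrile. Partner A is `C[CH:4]=[N+:1]=[N-:8]`, which bears N1, C4 and N8, and partner B is `[N:3]#[C:5]S(=O)(=O)c1ccc(Cl)cc1`, which bears N3 and C5.

Two bonds form, C4-C5 and N8-N3, and these close a five-membered ring of C4, N1, N8, N3 and C5. In the same step C4-N1 drops to a single bond, and C5-N3, a triple bond on the left, is a double bond in the product. The drawing leaves several matters open. Do the two new bonds grow in step, or does one of them run ahead? Where between reactant and product does the saddle point lie? Which partner gives up electrons, and what does it cost to bend each one into shape? How high is the barrier, and where does the step end?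

Beginning with geometry, the optimised structure has lengths of 2.03 Å for C4-C5 and 2.56 Å for N8-N3 at the transition state, set against C4-C5 at 1.50 Å at the product end of the path and N8-N3 at 1.49 Å. Charges are IAO charges and bond orders are Wiberg bond orders in the IAO basis, at B3LYP-D3(BJ)/def2-SVP. The new bonds at that point come to a bond order of 0.39 for C4-C5 at the transition state and a bond order of 0.18 for N8-N3. C4-C5 has covered 38% of the way to its product bond order, and N8-N3 has covered 16% of the way to its product bond order. On average the two forming bonds stand at 27% of their change in bond order. Along the path C4-C5 changes before N8-N3. The path has a single stage, and the saddle point is early.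

As for the direction of electron flow, partner A has given up 0.31 e of charge at the transition state, and partner B has taken up 0.31 e of charge at the transition state. The orbitals of the two partners and the cost of bending them are the next matters to examine. The level is PBE0-D3(BJ)/def2-TZVP//B3LYP-D3(BJ)/def2-SVP in the gas phase and the energies are given in electronic energy, unless something else is named; a barrier is counted from the separated molecules. On the orbital side, the gap from the HOMO of partner B to the LUMO of partner A at B3LYP-D3(BJ)/def2-SVP, 6.7 eV, is larger than the gap from the HOMO of partner A to the LUMO of partner B at B3LYP-D3(BJ)/def2-SVP, 3.3 eV. Bending the partners has its own price: the electronic distortion energy of partner B at B3LYP-D3(BJ)/def2-SVP in the gas phase, 9.5 kcal/mol, is smaller than that of partner A, 12.6 kcal/mol. Once distorted, the partners meet with an electronic interaction energy of -25.5 kcal/mol between the two distorted partners at the transition state at B3LYP-D3(BJ)/def2-SVP in the gas phase.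

How high, then, is the step? The calculation gives a 0.6 kcal/mol barrier in electronic energy above the separated molecules at PBE0-D3(BJ)/def2-TZVP//B3LYP-D3(BJ)/def2-SVP in the gas phase. The same saddle point also carries a 5.1 kcal/mol barrier in electronic energy above the complex of the two partners at PBE0-D3(BJ)/def2-TZVP//B3LYP-D3(BJ)/def2-SVP in the gas phase. The step ends with a reaction energy of -30.4 kcal/mol in electronic energy between the separate, relaxed molecules of the two sides at PBE0-D3(BJ)/def2-TZVP//B3LYP-D3(BJ)/def2-SVP in the gas phase.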